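`C/[N+:5]([CH2-:7])=[CH:4]/[C:2](C)=[O:1].C[C:3]#[CH:8]`

The bonds to make are C4-C8 and C7-C3, in `C/[N+:5]([CH2-:7])=[CH:4]/[C:2](C)=[O:1].C[C:3]#[CH:8]>>C[N:5]1[CH2:7][C:3](C)=[CH:8][C@H:4]1[C:2](C)=[O:1]`. The step drawn here, read from left to right, is a 1,3-dipolar cycloaddition of an azomethine ylide to an alkyne. The drawing marks no bond as broken. In the ylide `[CH2-:7]/[N+:5](C)=[CH:4]\[C:2](C)=[O:1]`, N5 carries a methyl group and the formal positive charge, and it is double-bonded to C4. C7 is a methylene end on N5 with the formal negative charge. C4 bears one hydrogen and an acetyl group, whose carbonyl is C2 and O1. The alkyne is propyne, `[CH:8]#[C:3]C`: C3 bears a methyl group, and C8 is the terminal carbon with its one hydrogen. The new bond C4-C8 joins the acetyl-bearing carbon of the ylide to that terminal carbon, and the new bond C7-C3 joins the methylene end to the methyl-bearing carbon. C8-C3 drops from a triple to a double bond, and C4-N5 from a double to a single bond. The product `C[C:2](=[O:1])[C@@H:4]1[CH:8]=[C:3](C)[CH2:7][N:5]1C` is a neutral five-membered ring of N5, C7, C3, C8 and C4. Its C4 is a stereocentre, drawn as one enantiomer, and bears the acetyl group and one hydrogen. Gas phase, electronic energies, barriers from the separated molecules; the geometries come from B3LYP-D3(BJ)/def2-SVP. The barrier of this step: 8.8 kcal/mol at M06-2X/def2-TZVP; 8.4 kcal/mol at ωB97M-V/def2-TZVP; the move, -0.4 kcal/mol. The 49 steps of its class computed alike show -0.6 kcal/mol in the median for that change, eight of ten between -1.1 kcal/mol and -0.4 kcal/mol: this step lies at the upper edge of that span. For a next step of this class computed alike, add the class's median to its barrier at M06-2X/def2-TZVP and allow 0.5 kcal/mol either way for the barrier at ωB97M-V/def2-TZVP: in the class itself that held for eight of ten or more of the steps. Left as it stands, this step's 8.8 kcal/mol at M06-2X/def2-TZVP lies 0.4 kcal/mol from its barrier at ωB97M-V/def2-TZVP; the sum with the median, 8.2 kcal/mol, is 0.2 kcal/mol off, within the allowance. This step is itself among the 49 steps counted.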